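`O=C(NC[C@@H]1OC(=O)N(C1)c1cc(F)c(N2CCN(CC2)c2nnc(c(N(C[CH:7]=[CH2:8])C(C)=O)[c:2]2)Cl)cc1)C`

What separates the carbon atoms C2 and C8 at the transition state of this step, in distance and in energy? The reaction as drawn is `O=C(NC[C@@H]1OC(=O)N(C1)c1cc(F)c(N2CCN(CC2)c2nnc(c(N(C[CH:7]=[CH2:8])C(C)=O)[c:2]2)Cl)cc1)C>>N1(c2nnc(Cl)c3N(C[CH:7][CH2:8][c:2]32)C(C)=O)CCN(CC1)c1c(F)cc(N2C[C@H](CNC(=O)C)OC2=O)cc1`. As drawn, the step is a six-membered ring closure by an aryl radical on an allyl group. In the reactant, C2 is the pyridazine ring carbon that carries the unpaired electron. Its two carbon neighbours in that ring bear the piperazine nitrogen and the amide nitrogen. The amide nitrogen holds an acetyl group and the allyl group, whose alkene carbons are C7 and C8, with C8 at the terminus. Chlorine sits on the ring carbon next to the one bearing the amide nitrogen. One bond forms, C8-C2. The double bond C8-C7 falls to a single bond. In the product, C8 is a methylene group and C7, its neighbour, carries the unpaired electron. The new ring shares an edge with the pyridazine ring and contains the amide nitrogen. How far apart do C2 and C8 stand at the saddle point, and how much has the alkene bond stretched there? The optimised saddle point shows C8-C2 at 2.25 Å at the transition state and C8-C7 measuring 1.35 Å in the transition structure. The reference values for the alkene bond are C8-C7 measuring 1.32 Å at the start of the path and C8-C7 measuring 1.49 Å at the end of the path. The new ring bond appears in the product with C8-C2 at 1.51 Å at the path's end. What does this geometry cost? For the energies, the scale is gas-phase electronic energy, from the minimum at the start of the path. Both geometries and energies were taken from OrbMol v2 (a neural network potential). The ring closure carries a 5.8 kcal/mol barrier. Where does the step finish? For the whole step, the calculation reports a reaction energy that comes to -33.0 kcal/mol from one end of the path to the other. The path began from a single starting conformer. The potential was trained to match ωB97M-V with def2-TZVPD.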